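Start with the drawing of the cyclopropyl case: `C[C:5]#[N+:7][S-:8].C[C:9](C)=[CH:2]C1CC1>>C[C:5]1=[N:7][S:8][C:9](C)(C)[C@@H:2]1C1CC1`. In `C[C:9](C)=[CH:2]C1CC1`, C9 carries two methyl groups, and C2 carries one hydrogen and the cyclopropyl ring. In `C[C:5]#[N+:7][S-:8]`, C5 carries a methyl group and is joined to N7, which is joined to S8. Two bonds form: C5-C2 and S8-C9. The cyanomethyl case is drawn as `C[C:5]#[N+:7][S-:8].C[C:9](C)=[CH:2]CC#N>>C[C:5]1=[N:7][S:8][C:9](C)(C)[C@@H:2]1CC#N`. Its one difference is the group on C2, a methylene carrying a cyano group in place of the cyclopropyl ring. That group sits directly on an atom that gains a bond, and C9 is the next atom along.

The forecaster mistook C5 for the nucleophilic end, which in a nitrile sulfide is the sulfur, and on that premise reasoned that C5 would attack and that an alkene with a lowered empty orbital would meet it with a lower barrier. It reasoned that the cyanomethyl group would pull electron density through its methylene and that this would make C2 more receptive. The forecaster thought the cyclopropyl group would donate into the alkene and leave C2 less willing to accept C5. The cyclopropyl ring should also be somewhat broader than a methylene, which would make the approach of C5 to C2 slightly tighter. The forecaster judged that both effects would point the same way. The forecaster concluded that the cyanomethyl member would have the lower barrier and put a figure on the gap.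

Barriers are counted from the separated molecules; unless something else is named they are given in electronic energy, in the gas phase, at ωB97M-V/def2-TZVP//B3LYP-D3(BJ)/def2-SVP. As to the direction of the change in the calculation, the blind forecast that the cyanomethyl member would have the lower barrier holds: the barrier in electronic energy above the separated molecules at ωB97M-V/def2-TZVP//B3LYP-D3(BJ)/def2-SVP in the gas phase for the cyclopropyl member, 12.2 kcal/mol, is higher than that for the cyanomethyl member, 10.9 kcal/mol. The blind forecast of 1.5 kcal/mol for the gap by which the cyanomethyl member would lie below the other, both barriers taken in electronic energy above the separated molecules at ωB97M-V/def2-TZVP//B3LYP-D3(BJ)/def2-SVP in the gas phase, came out 0.2 kcal/mol too large, which counts as a hit. In the calculation, the barrier in electronic energy above the separated molecules at ωB97M-V/def2-TZVP//B3LYP-D3(BJ)/def2-SVP in the gas phase of the cyclopropyl member lies 1.3 kcal/mol above that of the cyanomethyl member. The calculation also has a second pair of barriers: the barrier in electronic energy above the separated molecules at B3LYP-D3(BJ)/def2-SVP in the gas phase for the cyclopropyl member, 7.4 kcal/mol, is higher than that for the cyanomethyl member, 5.7 kcal/mol.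

Now for the transition states themselves. By bond order is meant the Wiberg bond order in the IAO basis, by charge the IAO charge, at B3LYP-D3(BJ)/def2-SVP. The transition state is early in both members. The changed group stands on C2. The bond to ask about next is C5-C2, the new bond at that atom. The two members are about the same in the C5-C2 distance, the charge on C5, the charge on C2 and the charge on C9, all at the transition state. The other new bond, S8-C9, joins the sulfur end of the partner to the carbon with the two methyl groups. In the optimised structures, S8-C9 at the transition state of the cyclopropyl member, 2.81 Å, is longer than that bond at the transition state of the cyanomethyl member, 2.73 Å. The sulfur atom itself comes next: the charge on S8 at the transition state of the cyanomethyl member, -0.02 e, is more positive than that at the transition state of the cyclopropyl member, -0.05 e. Where the step ends, the reaction energy in electronic energy between the separate, relaxed molecules of the two sides at ωB97M-V/def2-TZVP//B3LYP-D3(BJ)/def2-SVP in the gas phase for the cyanomethyl member, -48.9 kcal/mol, and that for the cyclopropyl member, -49.5 kcal/mol, are about the same.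

Does the S8-C9 distance at the transition state go along with the barrier in this pair?

In this pair the lower barrier in electronic energy above the separated molecules at ωB97M-V/def2-TZVP//B3LYP-D3(BJ)/def2-SVP in the gas phase goes with the shorter S8-C9 distance at the transition state.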